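In `[N-:1]=[N+:9]=[O:6].C[C:8]#[C:3]c1cccnc1>>C[c:8]1[n:1][n:9][o:6][c:3]1-c1cccnc1`, O6-C3 and N1-C8 are the two bonds that have to be made. As drawn, from left to right, this step is a 1,3-dipolar cycloaddition of nitrous oxide to an alkyne. Nitrous oxide, `[N-:1]=[N+:9]=[O:6]`, is a chain of three atoms, drawn with N1 doubly bonded to N9 and N9 doubly bonded to O6; terminal N1 carries a formal negative charge and central N9 a formal positive charge. The alkyne `C[C:8]#[C:3]c1cccnc1` has its triple bond between C8 and C3, and neither carbon bears a hydrogen. C8 carries a methyl group. C3 carries a six-membered pyridine ring, attached through a ring carbon two bonds from the ring nitrogen. The end atoms of the chain are the ones that bond to the alkyne: O6 to the carbon bearing the pyridine ring, N1 to the carbon bearing the methyl group. O6-N9 drops to a single bond. The product `C[c:8]1[n:1][n:9][o:6][c:3]1-c1cccnc1` is a five-membered ring of C8, N1, N9, O6 and C3, in which C3-C8, triple in the alkyne, is a ring bond. The formal charges on N1 and N9 are absent from the product as drawn. One level serves throughout, B3LYP-D3(BJ)/def2-SVP, and the energies are electronic; as its zero a barrier has the separated molecules; the structures are the gas-phase ones throughout, and a solvent model is laid on them in single-point calculations. The barrier of this step is 24.5 kcal/mol in the gas phase, 26.4 kcal/mol in a conductor-like polarizable continuum model of acetonitrile: the change of medium shifts the barrier by +1.9 kcal/mol. Looking at all 99 counted steps of this class, the median of the shifts is +1.7 kcal/mol, and +1.3 kcal/mol to +2.3 kcal/mol is the span of eight in ten; this step, itself counted, lies within that span. As for a further step of this class, the class's rule gives that step's barrier in the conductor-like model of acetonitrile as the one in the gas phase plus 1.7 kcal/mol; the margin that goes with the estimate is 0.6 kcal/mol (so far does the span reach from its median); the margin is as wide as the shift scatters in the class and says nothing of a model's accuracy. Carried out on this step, the rule gives 24.5 kcal/mol plus 1.7 kcal/mol, that is 26.2 kcal/mol, and the calculation in the conductor-like model of acetonitrile has 26.4 kcal/mol, and that leaves 0.2 kcal/mol, inside the margin; the barrier in the gas phase, left as it is, lies 1.9 kcal/mol from the value computed in the conductor-like model of acetonitrile.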